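The bromo member: `Br[C:9]#[N+:7][O-:2].CC[C:3](C)=[CH2:8]>>CC[C@@:3]1(C)[C:9](Br)=[N:7][O:2][CH2:8]1`. The vinyl member: `C=C[C:9]#[N+:7][O-:2].CC[C:3](C)=[CH2:8]>>C=C[C:9]1=[N:7][O:2][CH2:8][C@:3]1(C)CC`. The pair shown is made of two reactions of a single class: from left to right as drawn, a 1,3-dipolar cycloaddition of a nitrile oxide to an alkene each time.

The single change between the two structures is the group on C9: a bromine atom in the bromo member, a vinyl group in the vinyl member. On the left-hand side of each reaction stand two molecules. One is the nitrile oxide, a chain of C9, N7 and O2 with a triple bond C9-N7, a formal positive charge on N7 and a formal negative charge on O2. The other is an alkene whose double bond joins the methylene carbon C8 to C3, and C3 bears a methyl and an ethyl group. On the right-hand side of each reaction stands one molecule, with a five-membered ring of C3, C9, N7, O2 and C8 and no formal charges. Two bonds are new there: C9-C3 forms and O2-C8 forms. What is gone is the triple bond C9-N7, drawn as a double bond on the right, and the double bond C3-C8, which drops to a single bond. On both sides the changed group is bonded directly to C9, an atom whose bonds change; on the right-hand side C9 is a ring atom, next to N7 and C3.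

One definition serves both members: right-hand side less left-hand side, taken between the separate, relaxed molecules of the two sides; neither kind of energy has structures of its own: structures and harmonic frequencies are those of B3LYP-D3(BJ)/def2-SVP; reaction energies are ranked with their signs, the more negative being the lower, and not ranked at 1.0 kcal/mol or less apart; the reaction energies compared come from the single level B3LYP-D3(BJ)/def2-SVP, for the gas phase; free energy is meant at 298.15 K, with each molecule as an ideal gas at 1 atm; both reactions join two molecules into one; the entropy lost with the free motion of two molecules enters only the free energy, with a plus sign. For the reaction energy in electronic energy the calculation returns -50.3 kcal/mol for the bromo member and -40.9 kcal/mol for the vinyl member; the bromo member's reaction energy is the lower of the two, by 9.4 kcal/mol. The reaction energies in free energy are -33.1 kcal/mol (the bromo member) and -22.6 kcal/mol (the vinyl member); the bromo member's reaction energy is the lower of the two, by 10.5 kcal/mol. The vinyl member's reaction energy less the bromo member's equals the energy of an exchange on paper, in which the vinyl member's reaction runs forwards and the bromo member's backwards. As the kind of energy changes, the bromo member's reaction energy shifts by +17.2 kcal/mol, the vinyl member's by +18.3 kcal/mol: the difference goes from +9.4 kcal/mol to +10.5 kcal/mol, a change of 1.1 kcal/mol. The count for this class covers 865 pairs built from 961 reactions: the median sizes are 17.2 kcal/mol for the shift of a reaction energy and 0.5 kcal/mol for the change of a difference; in eight pairs out of ten the change stays at 1.0 kcal/mol or less; 624 pairs can be ranked in electronic energy, and in free energy the ranking is unchanged in 553, reversed in none and lost, as too close, in 71; that count includes this pair. Looking ahead to the next pair of this class, estimate the difference in free energy by the one in electronic energy; eight times out of ten the two lie within 1.0 kcal/mol; the ranking is kept in 553 of 624 ranked pairs; the 0.5 kcal/mol of a difference compares with 17.2 kcal/mol for a reaction energy on its own: at least double; agreement between the two settings is counted; the accuracy of the harmonic treatment is a separate matter. This pair: a change of 1.1 kcal/mol in the difference, outside the 1.0 kcal/mol that covers eight pairs in ten; the bromo member stays the lower member, in electronic energy and in free energy.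

How often such an estimate holds was counted on some computed cases of the class; for further cases it may hold less often.

With the geometries unchanged, a better level, ωB97M-V/def2-TZVP, gives electronic reaction energies of -57.4 kcal/mol for the bromo member and -47.4 kcal/mol for the vinyl member.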